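The ring in which the bonds change has five atoms at the transition state of `c1csc([C:2]#[N+:1][O-:4])c1.CS/[CH:9]=[CH:7]/C>>CS[C@H:9]1[O:4][N:1]=[C:2](c2cccs2)[C@@H:7]1C`: C2, N1 and O4 come from `[O-:4][N+:1]#[C:2]c1cccs1`, and C7 and C9 come from `C/[CH:7]=[CH:9]/SC`. As drawn, from left to right, this step is a 1,3-dipolar cycloaddition of a nitrile oxide to an alkene. In the first reactant, C2 carries the thiophene ring and is drawn with a triple bond to N1, which bears a formal positive charge; O4, bonded to N1, bears a formal negative charge. In the second reactant, C7 carries a methyl group, C9 carries the methylthio group, and the two carbons share a double bond. Two bonds form, C2-C7 and O4-C9, and these close the ring. C7-C9 drops to a single bond, and C2-N1, drawn triple in the reactant, is drawn double in the product. The product, `CS[C@H:9]1[O:4][N:1]=[C:2](c2cccs2)[C@@H:7]1C`, is a five-membered ring that keeps all three substituents on their original carbons, with the methylthio group on the carbon bonded to O4.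

How high is the saddle point between these structures? And is its height a single number, or does it depend on how the energy is evaluated? For the energies that come next, unless the sentence names something else, read every energy as electronic energy at ωB97M-V/def2-TZVP on geometries from B3LYP-D3(BJ)/def2-SVP in the gas phase and every barrier as measured from the separated molecules. The calculation finds an 11.8 kcal/mol barrier at ωB97M-V/def2-TZVP//B3LYP-D3(BJ)/def2-SVP in the gas phase, in electronic energy, above the separated molecules.

What happens when the geometries stay fixed and only the level of the energy changes? One set of structures, the saddle point and the minima on both sides as optimised at B3LYP-D3(BJ)/def2-SVP, gives a barrier in electronic energy above the separated molecules in the gas phase of 6.7 kcal/mol at B3LYP-D3(BJ)/def2-SVP, 5.1 kcal/mol at B3LYP-D3(BJ)/6-31G(d), 9.3 kcal/mol at PBE0-D3(BJ)/def2-TZVP, 11.7 kcal/mol at ωB97X-D/6-311+G(d,p) and 11.8 kcal/mol at ωB97M-V/def2-TZVP. Each of these values can also be read as a shift from the level of the geometries themselves. Set against B3LYP-D3(BJ)/def2-SVP, B3LYP-D3(BJ)/6-31G(d)//B3LYP-D3(BJ)/def2-SVP lowers the barrier, counted from the separated molecules, by 1.6 kcal/mol; both barriers are in electronic energy in the gas phase. Next in the comparison, set against B3LYP-D3(BJ)/def2-SVP, PBE0-D3(BJ)/def2-TZVP//B3LYP-D3(BJ)/def2-SVP raises the barrier, counted from the separated molecules, by 2.6 kcal/mol; both barriers are in electronic energy in the gas phase. Finally, set against B3LYP-D3(BJ)/def2-SVP, ωB97X-D/6-311+G(d,p)//B3LYP-D3(BJ)/def2-SVP raises the barrier, counted from the separated molecules, by 5.0 kcal/mol; both barriers are in electronic energy in the gas phase.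

Where does the step lead? The path has a reaction energy of -34.6 kcal/mol at B3LYP-D3(BJ)/def2-SVP in the gas phase, in electronic energy, between the minima at the two ends of the path. It also has a reaction energy of -45.4 kcal/mol at ωB97M-V/def2-TZVP//B3LYP-D3(BJ)/def2-SVP in the gas phase, in electronic energy, between the minima at the two ends of the path.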